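What happens between nitrous oxide and a methoxy-substituted cyclohexene, and where does the barrier of this step stand among the steps of its class? The alkene `CO[C:8]1=[CH:1]CCCC1` is a ring of six carbons in which C8 and C1 share the double bond. C8 carries the methoxy group, attached through its oxygen, and a ring methylene; it has no hydrogen. C1, next to it, carries one hydrogen and a ring methylene. Four methylene groups in all complete the ring, and none of them bears a substituent. The partner `[N-:4]=[N+:3]=[O:2]` is nitrous oxide, a chain of three atoms with N3 in the middle. N4 at one end bears the formal negative charge, N3 bears the formal positive charge, and O2 at the other end is uncharged and double-bonded to N3. No hydrogen and no carbon group sits on any of these three atoms. The step as drawn is `[N-:4]=[N+:3]=[O:2].CO[C:8]1=[CH:1]CCCC1>>CO[C@:8]12CCCC[C@H:1]1[N:4]=[N:3][O:2]2`. As drawn, from left to right, this step is a 1,3-dipolar cycloaddition of nitrous oxide to an alkene.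

Two bonds form, each between an end of the chain and a carbon of the alkene. O2-C8 forms, joining the oxygen end to the carbon that bears the methoxy group. N4-C1 forms, joining the nitrogen end to the carbon that bears the hydrogen. C8-C1 drops to a single bond, and O2-N3 drops to a single bond. The product holds a new ring of five atoms, O2, N3, N4, C1 and C8, fused to the carbon ring along C8-C1, with a nitrogen-nitrogen double bond in it and no formal charges. C8 now bears two oxygen atoms, that of the methoxy group and O2; C1 bears its hydrogen and N4.

Gas phase, electronic energies, barriers from the separated molecules; the geometries come from B3LYP-D3(BJ)/def2-SVP. From B3LYP-D3(BJ)/def2-SVP to ωB97M-V/def2-TZVP this step's barrier goes from 22.9 kcal/mol to 29.0 kcal/mol: by +6.1 kcal/mol. In its class, 75 steps computed alike, the same change comes to +4.9 kcal/mol in the median and to between +3.8 kcal/mol and +5.8 kcal/mol in eight of ten: this step lies over the upper end of that span. A next step of this class computed alike: its barrier at B3LYP-D3(BJ)/def2-SVP plus the class's median, give or take 1.1 kcal/mol, is what to expect at ωB97M-V/def2-TZVP: it held in eight of ten or more of these steps. For this step the sum is 27.8 kcal/mol and the barrier at ωB97M-V/def2-TZVP 29.0 kcal/mol: 1.2 kcal/mol apart, outside the allowance; without the median added the miss is 6.1 kcal/mol; this step is itself among the 75 steps counted.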